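`Br[C:1]([CH:7]=[CH2:8])=[CH2:5].O=[N+]([O-])[CH:3]=[CH2:4]`

Two new bonds have to be made, C8-C3 and C5-C4. C8 and C5 are the two methylene ends of the diene `[CH2:8]=[CH:7][C:1](=[CH2:5])Br`, and C3 and C4 are the two alkene carbons of `[CH2:4]=[CH:3][N+](=O)[O-]`. C3 carries the nitro group, and C1 of the diene carries the bromine.

What happens to the bonds that are already there? C8-C7 drops to a single bond, C1-C5 drops to a single bond, and C3-C4 drops to a single bond. C7-C1, drawn single in the diene, rises to a double bond. The product is `O=[N+]([O-])[C@@H]1CC=C(Br)CC1`, a cyclohexene with the bromine on its double bond.

What does the saddle point look like? There the reacting atoms form a ring of six atoms, and its shape is endo. Its geometry, like the geometries of the minima on both sides, was optimised at B3LYP-D3(BJ)/def2-SVP in the gas phase.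

How high is the climb to that saddle point, and how does the number differ among the other levels? A convention is needed before any energy is named: barriers are counted from the separated molecules; unless something else is named they are given in electronic energy, in the gas phase, at B3LYP-D3(BJ)/def2-SVP.

At the level of the geometries themselves the step has a barrier of 8.2 kcal/mol in electronic energy above the separated molecules at B3LYP-D3(BJ)/def2-SVP in the gas phase. Across the whole step the calculation finds a -52.2 kcal/mol reaction energy in electronic energy between the separate, relaxed molecules of the two sides at B3LYP-D3(BJ)/def2-SVP in the gas phase.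

What comes out when the dispersion term is left away and the basis set is kept? A single point yields a barrier of 17.2 kcal/mol in electronic energy above the separated molecules at B3LYP/def2-SVP//B3LYP-D3(BJ)/def2-SVP in the gas phase. As for the difference, in electronic energy in the gas phase, the change from B3LYP-D3(BJ)/def2-SVP to B3LYP/def2-SVP//B3LYP-D3(BJ)/def2-SVP raises the barrier, counted from the separated molecules, by 9.0 kcal/mol.

And with the other basis set of this kind? Here the saddle point stands at a barrier of 16.7 kcal/mol in electronic energy above the separated molecules at B3LYP/6-31G(d)//B3LYP-D3(BJ)/def2-SVP in the gas phase. Against the starting level, in electronic energy in the gas phase, the change from B3LYP-D3(BJ)/def2-SVP to B3LYP/6-31G(d)//B3LYP-D3(BJ)/def2-SVP raises the barrier, counted from the separated molecules, by 8.5 kcal/mol.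

What does the triple-zeta basis give when the dispersion term is kept? The result is a barrier of 12.1 kcal/mol in electronic energy above the separated molecules at B3LYP-D3(BJ)/def2-TZVP//B3LYP-D3(BJ)/def2-SVP in the gas phase. Set beside the level of the geometries, in electronic energy in the gas phase, the change from B3LYP-D3(BJ)/def2-SVP to B3LYP-D3(BJ)/def2-TZVP//B3LYP-D3(BJ)/def2-SVP raises the barrier, counted from the separated molecules, by 3.9 kcal/mol.

One level remains. It assigns the step a barrier of 14.1 kcal/mol in electronic energy above the separated molecules at M06-2X/def2-TZVP//B3LYP-D3(BJ)/def2-SVP in the gas phase. For this last pair, in electronic energy in the gas phase, the change from B3LYP-D3(BJ)/def2-SVP to M06-2X/def2-TZVP//B3LYP-D3(BJ)/def2-SVP raises the barrier, counted from the separated molecules, by 5.9 kcal/mol.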